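In `C[N+:7](C)([O-:5])[CH2:2][CH2:3]C=O`, N7 bears two methyl groups, the formally negative O5 and the methylene carbon C2, and it carries the formal positive charge. C2 is bonded to C3, which holds H3 and the aldehyde group. Reaching `C[N:7](C)[OH:5]` and `[CH2:2]=[CH:3]C=O` requires that H3-O5 forms, that H3-C3 and C2-N7 break, and that C3-C2 rises to a double bond. In the transition state, the aldehyde's carbonyl group lies s-cis to the forming C3-C2 double bond. The forecaster reasoned that the aldehyde should make H3 more acidic and that conjugation should already be felt in the transition state. It reasoned that these effects should pull the barrier beneath that of a simple amine oxide, and that the s-cis path should push it back up. The forecaster expected the new H3-O5 bond and the conjugated alkene to outweigh the loss of H3-C3 and C2-N7, and that the reaction should run downhill.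

Unless something else is named, an energy here is an electronic energy at ωB97M-V/def2-TZVP on geometries from B3LYP-D3(BJ)/def2-SVP in the gas phase, and a barrier is counted from the reactant at its lowest located minimum. For this saddle point the calculation gives a 10.8 kcal/mol barrier in electronic energy above the reactant at its lowest located minimum at ωB97M-V/def2-TZVP//B3LYP-D3(BJ)/def2-SVP in the gas phase. The blind forecast of 20.0 kcal/mol for the barrier in electronic energy above the reactant at its lowest located minimum at ωB97M-V/def2-TZVP//B3LYP-D3(BJ)/def2-SVP in the gas phase came out 9.2 kcal/mol too high. With zero-point energy the climb comes to an 8.2 kcal/mol barrier in electronic energy with zero-point energy above the reactant at its lowest located minimum at ωB97M-V/def2-TZVP//B3LYP-D3(BJ)/def2-SVP in the gas phase. The enthalpy of activation is the enthalpy of the transition state minus that of the reactant, so it adds vibrational, rotational and translational terms to the electronic energy. The enthalpy count stands at a 7.9 kcal/mol barrier in enthalpy above the reactant at its lowest located minimum at ωB97M-V/def2-TZVP//B3LYP-D3(BJ)/def2-SVP in the gas phase. Going from electronic energy to enthalpy at B3LYP-D3(BJ)/def2-SVP in the gas phase lowers the barrier, counted from the reactant at its lowest located minimum, by 2.9 kcal/mol. Free energy comes next: the harmonic treatment gives an 8.8 kcal/mol barrier in free energy (harmonic, 1 atm) above the reactant at its lowest located minimum at ωB97M-V/def2-TZVP//B3LYP-D3(BJ)/def2-SVP in the gas phase, and the change of standard state gives an 8.8 kcal/mol barrier in free energy (harmonic, 1 M) above the reactant at its lowest located minimum at ωB97M-V/def2-TZVP//B3LYP-D3(BJ)/def2-SVP in the gas phase. The treatment of the low modes is the next choice, with an 8.6 kcal/mol barrier in free energy (low modes after Grimme, 1 atm) above the reactant at its lowest located minimum at ωB97M-V/def2-TZVP//B3LYP-D3(BJ)/def2-SVP in the gas phase and, at the other standard state, an 8.6 kcal/mol barrier in free energy (low modes after Grimme, 1 M) above the reactant at its lowest located minimum at ωB97M-V/def2-TZVP//B3LYP-D3(BJ)/def2-SVP in the gas phase.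

The count can also start from the minimum at the reactant end of the path, which gives a 10.8 kcal/mol barrier in electronic energy above the minimum at the reactant end of the path at ωB97M-V/def2-TZVP//B3LYP-D3(BJ)/def2-SVP in the gas phase. The two sides of the reaction are separated by a reaction energy of 7.0 kcal/mol in electronic energy between the separate, relaxed molecules of the two sides at ωB97M-V/def2-TZVP//B3LYP-D3(BJ)/def2-SVP in the gas phase. The blind forecast of -6.0 kcal/mol for the reaction energy in electronic energy between the separate, relaxed molecules of the two sides at ωB97M-V/def2-TZVP//B3LYP-D3(BJ)/def2-SVP in the gas phase came out 13.0 kcal/mol too low.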